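The bonds at issue in `C/N=[C:1]1\[O:6][C@H:8]2C[C@@H:5]12>>CN=[C:1]=[CH:5]C[CH:8]=[O:6]` are C8-C5, C1-O6, C1-C5 and O6-C8. Sorted by what happens to the bonds, this step stands with steps that start from one molecule, from two public data sets, recomputed alike, in which likewise a carbon-carbon bond breaks, a carbon-oxygen bond breaks, a carbon-carbon single bond becomes a double bond and a carbon-oxygen single bond becomes a double bond. Membership goes by the changing bonds and by which of them share an atom, not by what else the molecule bears; the largest member has 9 non-hydrogen atoms. The reactant is a bicycle of five ring atoms: a four-membered ring of C1, O6, C8 and C5 shares the C8-C5 edge with a three-membered carbocycle made up of C8, C5 and a methylene carbon. C1 is the carbon of a cyclic imidate, singly bonded to O6 and C5 and doubly bonded to an exocyclic nitrogen that carries a methyl group. C5 and C8 are stereocentres, each bearing one hydrogen; O6 is the sole ring heteroatom. C8-C5 and C1-O6 are opposite edges of the four-membered ring, and both break in the same step, which leaves no ring. C1-C5 and O6-C8 each rise to a double bond. The product is an open chain: C1 now stands between two double bonds, to nitrogen and to C5, as the ketenimine carbon, C5 bears one hydrogen and the methylene carbon, and C8 is an aldehyde carbon with O6 as its carbonyl oxygen. Both barriers are electronic energies in the gas phase, counted from the minimum at the reactant end of the path, on geometries from B3LYP-D3(BJ)/def2-SVP. This step's barrier reads 27.4 kcal/mol at B3LYP/def2-SVP and 27.1 kcal/mol at B3LYP-D3(BJ)/def2-SVP, a move by -0.3 kcal/mol. That move has a median of -0.5 kcal/mol in its class (99 steps computed alike) and runs from -0.8 kcal/mol to -0.2 kcal/mol in eight of ten: this step lies inside that span. The barrier at B3LYP/def2-SVP with the class's median added came within 0.3 kcal/mol of the barrier at B3LYP-D3(BJ)/def2-SVP in eight of ten or more of these steps: allow for as much on a next step of the class. On this step itself the barrier at B3LYP/def2-SVP lies 0.3 kcal/mol from the one at B3LYP-D3(BJ)/def2-SVP; the median added brings it to 26.9 kcal/mol, 0.2 kcal/mol away: within the allowance. This step is one of the 99 steps counted.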